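The nitrone `C=C/[CH:6]=[N+:7](/C)[O-:3]` carries a vinyl group on C6, and a methyl group and O3 on N7. The imine `COC[N:9]=[CH2:2]` carries a methoxymethyl group on N9, and C2 is a methylene end. The product as drawn is `C=C[C@H:6]1[N:7](C)[O:3][N:9](COC)[CH2:2]1`.

As drawn, from left to right, this step is a 1,3-dipolar cycloaddition of a nitrone to an imine. This way round is one of two ways in which these two partners could add; calculation alone does not settle which way such partners take in an experiment.

Going through the drawing: in the nitrone, C6 is double-bonded to N7, which bears the formal plus charge, and O3 bears the formal minus charge. In the imine, C2 is double-bonded to N9, and neither atom bears a formal charge. Two bonds form: C6-C2 joins the nitrone carbon to the methylene end, and O3-N9 joins the nitrone oxygen to the imine nitrogen. C6-N7 drops to a single bond, and C2-N9 drops to a single bond. The product bears no formal charges. Its ring has five atoms, in the order C6, N7, O3, N9, C2, with O3 between the two nitrogens. C6 is a stereocentre as drawn, bearing the vinyl group, a hydrogen, N7 and C2.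

Barriers are heights above the separated molecules; nothing was optimised in a solvent model: the gas-phase geometries are kept, and the energy in such a model is computed on them as they are; the level is B3LYP-D3(BJ)/def2-SVP throughout, and the kind of energy is electronic. This step's barrier stands at 19.8 kcal/mol in the gas phase and at 22.5 kcal/mol in a conductor-like polarizable continuum model of acetonitrile; the shift with the change of medium is +2.7 kcal/mol. Among the steps counted for the class, 63 in all, the same change of medium shifts the barrier by +3.7 kcal/mol in the median, and by +2.4 kcal/mol to +4.8 kcal/mol in eight of ten; this step, itself not counted, lies within that span; like most steps that carry a note of their own, this step was left out of the count. Should a further step of the class come up, add 3.7 kcal/mol to its barrier in the gas phase to estimate the one in the conductor-like model of acetonitrile, in most cases within 1.3 kcal/mol, the span's greatest distance from the median; no error of a continuum model is in that margin, only the spread of the shift. With this step's own numbers the rule reads 19.8 kcal/mol plus 3.7 kcal/mol, or 23.5 kcal/mol; computed in the conductor-like model of acetonitrile, the barrier is 22.5 kcal/mol, so that 1.0 kcal/mol lies between the two, inside the margin; without the 3.7 kcal/mol of the rule the gap is 2.7 kcal/mol.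

How often such an estimate holds was counted on some computed cases of the class; for further cases it may hold less often.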